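The first thought on seeing `C1(=C[C@]2(CC(=C[C@@](C)([C@H]1/C(=C\[C@H]1CC(C=C1)=O)C)[C@@H]2C(=C)/[C:6](=[CH:5]/C)[O:2][CH2:3][CH:7]=[CH2:8])C)C)C>>[C@H:5](C)([C:6](C([C@@H]1[C@]2(C=C([C@@H]([C@]1(C)C=C(C)C2)/C(C)=C\[C@H]1CC(=O)C=C1)C)C)=C)=[O:2])[CH2:8][CH:7]=[CH2:3]` is of the oxygen O2. It joins C6 and C3 in the reactant and is doubly bonded to C6 alone in the product. The drawing shows a Claisen shift of an allyl enol ether. Between the two pictures, C3-O2 breaks and C8-C5 forms. C6-C5 drops to a single bond and O2-C6 becomes a double bond. C7-C3 turns into a double bond and C8-C7 becomes single.

How high should the barrier be? The forecaster reasoned that conjugation with the substituted vinyl group on C6 should stabilise the developing carbonyl-like fragment and speed the step. It argued that the methyl group on C5 should help slightly. The forecaster thought that the ring substituent might twist the vinyl group out of full conjugation and limit that benefit. The forecaster concluded that the barrier should lie below that of the unsubstituted parent.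

How long should the two bonds be at the transition state? The forecaster expected cleavage to run ahead of bond making in an asynchronous transition state. It reasoned that the stabilised oxygen-bearing fragment should leave C3-O2 moderately stretched. It expected the forming bond C8-C5 to be long, and the methyl group on C5 should add slightly to that length.

What, then, does the calculation give for the barrier? Coordinates and energies were computed with OrbMol v2, which is a neural network potential. Values are gas-phase electronic energy, counted from the minimum on the reactant side, where nothing else is named. This step has a barrier that comes to 28.2 kcal/mol. The blind guess of 26.0 kcal/mol for the barrier turned out 2.2 kcal/mol too low. For the overall step, the calculation gives a reaction energy that comes to -18.8 kcal/mol from the first minimum to the last. The barrier rests on one initial conformer.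

How far have the bonds changed at the transition state? GFN2-xTB supplied the bond orders, of Wiberg's kind. The two bonds around C6 appear as C6-C5 with a bond order of 1.41 in the transition state and O2-C6 with a bond order of 1.34. On the allyl side stand C7-C3 with a bond order of 1.36 and C8-C7 with a bond order of 1.53. The bonds that break and form appear as C3-O2 with a bond order of 0.48 and C8-C5 with a bond order of 0.35.

And the lengths of those two bonds? The carbon-oxygen bond appears in the optimised structures as C3-O2 at 1.43 Å at the path's start and C3-O2 at 1.86 Å at the transition state. The forecast of 1.97 Å for C3-O2 lay 0.11 Å too long. The new carbon-carbon bond appears as C8-C5 at 2.19 Å in the transition structure and C8-C5 at 1.55 Å at the path's product end. The blind guess of 2.32 Å for C8-C5 at the saddle point ended up 0.13 Å too long. The potential was built to copy ωB97M-V with def2-TZVPD. A fit to DFT on related steps lowered the energy of the saddle point by three tenths of a kcal/mol.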